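Consider the neighbours of the axis in `[c:10]1([O:2]C)[c:5]([cH:1]c(nn1)OC)-[c:8]1[c:6]([F:9])ccc2[c:3]1[n:4]nc(C(=O)NC1CC1)c2N`: around C8-C5, C10 bears a methoxy group, C1 bears a hydrogen, C6 bears a fluorine and C3 belongs to a fused ring. The ring holding C5 is a six-membered aromatic ring with two adjacent ring nitrogens, and a second methoxy group stands on its far side. The ring holding C8 is a benzene ring fused to a second six-membered ring, in which N4 is bonded to C3 and lies next to another ring nitrogen. An amino group and a cyclopropyl amide sit on the outer edge of that fused ring, away from the bond C8-C5.

What happens here is the passage of two linked aromatic rings through one plane. No bond forms or breaks, and start and end are drawn alike; the only motion is the turn of one ring against the other about C8-C5. Each ring carries its neighbours along with it. Going through the plane brings C6 past C1 and C3 past C10. On one side the atoms to watch are F9, bonded to C6, and H1, bonded to C1; on the other they are N4 and O2, the oxygen bonded to C10.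

The source of both energies and geometries is a neural network potential, OrbMol v2. The drawing leaves several matters open. How far from one plane do the rings stand at each point? How near do those atoms come? Does the frame give way at the axis or at an angle? What does the passage cost, and does either minimum lie below the other?

Take the shape first. The twist of one ring against the other reads 12° at the transition state, against about 65° in the first minimum and about 70° in the second minimum. At the transition state the torsion angle C6-C8-C5-C10 comes to 172°. Turn next to the contacts. Where C6 passes C1, the nearest approach is F9···H1 at 1.96 Å. At the transition state, where C3 meets C10, N4···O2 is down to 2.51 Å. The frame answers in two places. In the first minimum the angle C3-C8-C5 is 121°, at the saddle point 128°, in the second minimum 121°. C8-C5 stands at 1.51 Å in the transition state, against 1.48 Å in the first minimum and 1.48 Å in the second minimum.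

The potential stands in for ωB97M-V in def2-TZVPD. The energies complete the walk along this path. The measure is gas-phase electronic energy, from the first minimum. Climbing from the first minimum to the transition state takes a barrier of 25.8 kcal/mol. The path began from one initial conformer. The end minus the start is 0.1 kcal/mol, too little to call one the lower. A second flat form, C6 beside C10, was left out.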